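In `CC(C)=[C:4]=[O:8].CO[C:6](C)=[C:2]=O>>CO[C@:6]1(C)[C:4](=C(C)C)[O:8][C:2]1=O`, the bonds to be made are C6-C4 and C2-O8, while C6-C2 drops to a single bond and C4-O8 drops to a single bond, and no two bonded atoms are parted. The step drawn here, read from left to right, is a [2+2] cycloaddition of two ketenes to a 4-alkylidene beta-lactone (the diketene type). The left side holds two separate ketenes. In `CC(C)=[C:4]=[O:8]`, the central carbon C4 is doubly bonded to the oxygen O8 and to a carbon that bears two methyl groups. In `CO[C:6](C)=[C:2]=O`, the central carbon is C2, and its terminal carbon C6 bears a methoxy group and a methyl group. The partners are joined crosswise: C4, a central carbon, bonds to C6, a terminal carbon, and O8 bonds to C2, the central carbon of the other ketene. The right side is the single molecule `CO[C@@:6]1(C)[C:2](=O)[O:8][C:4]1=C(C)C`, whose four-membered ring contains three carbons and one oxygen. Its ring runs from C6 through C4 and O8 to C2 and closes back on C6. C2 is a carbonyl carbon, bonded to O8 and C6. C4 carries an exocyclic double bond to the carbon with the two methyl groups. C6 has four different substituents, namely the methoxy group, the methyl group, C4 and C2, and it is drawn as a stereocentre of one defined configuration. Only the level of the energy changes: the geometries are those of B3LYP-D3(BJ)/def2-SVP; by reaction energy is meant the difference between the separate, relaxed molecules of the two sides; electronic energies in the gas phase are used throughout. At M06-2X/def2-TZVP this step's reaction energy is -43.2 kcal/mol; at ωB97M-V/def2-TZVP it is -45.7 kcal/mol: a shift of -2.5 kcal/mol. Within the class, over 134 counted steps, the shift has a median of -1.9 kcal/mol, eight of ten from -2.5 kcal/mol to -1.3 kcal/mol; this step is not among those counted; it lies at the lower end of that span. With a further step of this class in hand, the reaction energy at ωB97M-V/def2-TZVP is estimated as the one at M06-2X/def2-TZVP less 1.9 kcal/mol, give or take 0.6 kcal/mol (how far the span above reaches from its median); such a margin covers the move from one level to the other and says nothing of the error left at the second. This step by the rule: -43.2 kcal/mol less 1.9 kcal/mol comes to -45.1 kcal/mol, where ωB97M-V/def2-TZVP gives -45.7 kcal/mol; the difference, 0.6 kcal/mol, is inside the margin.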